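`CC[CH:8]=[N+:4]=[N-:1].CC(C)[C:5]#[CH:3]`

An ethyl group and one hydrogen sit on C8, the carbon end of the diazo compound `CC[CH:8]=[N+:4]=[N-:1]`, and an isopropyl group sits on C5 of the terminal alkyne `CC(C)[C:5]#[CH:3]`, whose other alkyne carbon, C3, carries one hydrogen. The product drawn from these two is `CC[C@H:8]1[N:4]=[N:1][CH:3]=[C:5]1C(C)C`. The step drawn here, read from left to right, is a 1,3-dipolar cycloaddition of a diazo compound to an alkyne.

On the left, C8 is double-bonded to N4, and N4 is double-bonded to the end nitrogen N1; N4 carries the formal plus charge and N1 the formal minus charge. C5 and C3 share a triple bond. On the right stands one neutral molecule, a five-membered ring of C8, N4, N1, C3 and C5 with no formal charges. Two bonds are new: C8-C5 forms, joining the diazo carbon to the alkyne carbon that bears the isopropyl group, and N1-C3 forms, joining the end nitrogen to the alkyne carbon that bears the hydrogen. C8-N4 drops to a single bond. C5-C3 is a double bond in the ring. C8 now has four single bonds, to the ethyl group, its hydrogen, N4 and C5, and it is drawn as a stereocentre with one defined configuration.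

By reaction energy is meant the difference between the separate, relaxed molecules of the two sides; the energies are electronic, in the gas phase; the two levels differ in how the energy is computed, not in the structures: the geometries are those of B3LYP-D3(BJ)/def2-SVP. This step's reaction energy is -56.9 kcal/mol at B3LYP-D3(BJ)/def2-SVP and -51.3 kcal/mol at B3LYP-D3(BJ)/def2-TZVP: the reaction energy shifts by +5.6 kcal/mol. For this class (479 counted steps), the shift has its median at +5.4 kcal/mol; +4.5 kcal/mol to +7.5 kcal/mol holds eight of ten; this step, one of those counted, lies inside that span. Given a further step of the class, add 5.4 kcal/mol to its reaction energy at B3LYP-D3(BJ)/def2-SVP to estimate the one at B3LYP-D3(BJ)/def2-TZVP, usually to within 2.1 kcal/mol (how far that span reaches from its median); that margin is on the change of level alone. Worked on this step, -56.9 kcal/mol plus 5.4 kcal/mol makes -51.5 kcal/mol; the calculation at B3LYP-D3(BJ)/def2-TZVP has -51.3 kcal/mol, a gap of 0.2 kcal/mol, inside the margin.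

How often such an estimate holds was counted on some computed cases of the class; for further cases it may hold less often.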